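Question: for the addition of `N#Cc1ccc(N=[N+]=[N-])cc1` to `C/C=C/C=O`, which bonds change, and what does the barrier come to at each of the levels applied to the optimised structures?

Answer. Start from the drawn structures, `N#Cc1ccc([N:5]=[N+:1]=[N-:8])cc1` and `C/[CH:4]=[CH:2]/C=O`. In the azide, N5 carries the benzene ring, which bears a cyano group opposite to N5; N1 is the middle nitrogen with the positive formal charge, and N8 is the terminal nitrogen with the negative one. In the alkene, C4 carries the methyl group and C2 carries the aldehyde group, the two groups standing trans across the double bond. The product `C[C@H:4]1[N:8]=[N:1][N:5](c2ccc(C#N)cc2)[C@@H:2]1C=O` shows what has to happen. N5-C2 forms and N8-C4 forms, so the aryl-bearing nitrogen ends up next to the carbon with the aldehyde group, and the terminal nitrogen next to the carbon with the methyl group. C2-C4 drops to a single bond, and so does N1-N5. The drawn product is a ring of five members with one nitrogen-nitrogen double bond, and the methyl and aldehyde groups sit on its two neighbouring carbon atoms. At the saddle point the reacting atoms form a ring of five atoms, and the aldehyde's carbonyl group lies s-trans to the reacting C2-C4 double bond.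

How high is the climb to this saddle point, and how does the number depend on the level that is applied? A convention comes in front of any energy: unless something else is named, an energy here is an electronic energy at B3LYP-D3(BJ)/def2-SVP in the gas phase, and a barrier is counted from the separated molecules. The saddle point and the minima on both sides were optimised at this level, and every other level is a single point on those structures. For the geometry's own level the calculation finds a barrier of 12.7 kcal/mol in electronic energy above the separated molecules at B3LYP-D3(BJ)/def2-SVP in the gas phase. The product side gives a reaction energy in electronic energy between the separate, relaxed molecules of the two sides at B3LYP-D3(BJ)/def2-SVP in the gas phase that comes to -23.6 kcal/mol.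

Now the other levels, one name after another. With the same basis set, the single points give a barrier of 20.5 kcal/mol in electronic energy above the separated molecules at B3LYP/def2-SVP//B3LYP-D3(BJ)/def2-SVP in the gas phase. As for the shift, in electronic energy in the gas phase, the change from B3LYP-D3(BJ)/def2-SVP to B3LYP/def2-SVP//B3LYP-D3(BJ)/def2-SVP raises the barrier, counted from the separated molecules, by 7.8 kcal/mol. The matching value for the whole step is a reaction energy in electronic energy between the separate, relaxed molecules of the two sides at B3LYP/def2-SVP//B3LYP-D3(BJ)/def2-SVP in the gas phase that comes to -15.9 kcal/mol.

The next level yields a barrier of 16.2 kcal/mol in electronic energy above the separated molecules at PBE0-D3(BJ)/def2-TZVP//B3LYP-D3(BJ)/def2-SVP in the gas phase. Here in electronic energy in the gas phase, the change from B3LYP-D3(BJ)/def2-SVP to PBE0-D3(BJ)/def2-TZVP//B3LYP-D3(BJ)/def2-SVP raises the barrier, counted from the separated molecules, by 3.5 kcal/mol. For the two sides it returns a reaction energy in electronic energy between the separate, relaxed molecules of the two sides at PBE0-D3(BJ)/def2-TZVP//B3LYP-D3(BJ)/def2-SVP in the gas phase that comes to -26.4 kcal/mol.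

The remaining level has a barrier of 21.7 kcal/mol in electronic energy above the separated molecules at ωB97X-D/def2-TZVP//B3LYP-D3(BJ)/def2-SVP in the gas phase. Its value for the step is a reaction energy in electronic energy between the separate, relaxed molecules of the two sides at ωB97X-D/def2-TZVP//B3LYP-D3(BJ)/def2-SVP in the gas phase that comes to -24.4 kcal/mol. Against the geometry's own level, in electronic energy in the gas phase, the change from B3LYP-D3(BJ)/def2-SVP to ωB97X-D/def2-TZVP//B3LYP-D3(BJ)/def2-SVP raises the barrier, counted from the separated molecules, by 9.0 kcal/mol.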